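`C[OH:5].[H]/N=[C:1](C)\[C:7](C)=N\[H]`

Four bonds are at stake in this step, H5-C7, O5-C1, O5-H5 and C7-C1, and you read them off the reaction as drawn: `C[OH:5].[H]/N=[C:1](C)\[C:7](C)=N\[H]>>[H]/N=[C:1](/C)[O:5]C.[H]/N=[CH:7]\C`. The steps of one class all share one pattern of changing bonds between the same elements; in this step a carbon-hydrogen bond forms, a carbon-oxygen bond forms, a carbon-carbon bond breaks and a hydrogen-oxygen bond breaks; the members are steps that start from two molecules, taken from a public data set and computed anew. Membership goes by the changing bonds and by which of them share an atom, not by what else the molecules bear; the largest member has 10 non-hydrogen atoms.

What are you looking at? On the left stands methanol, `C[OH:5]`, where O5 carries a methyl group and H5. Its partner is the diimine `[H]/N=[C:1](C)\[C:7](C)=N\[H]`. C1 and C7 are bonded to each other, and each of them bears one methyl group and a double bond to a nitrogen, which in turn carries a hydrogen. Neither carbon has a hydrogen of its own.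

What happens to the alcohol's O5-H5 bond? O5-H5 breaks and C7-C1 breaks, while O5-C1 forms and H5-C7 forms. The oxygen of methanol ends up on one imine carbon and its hydrogen on the other. At the saddle point the reacting atoms form a ring of four atoms, running O5, H5, C7, C1. The products are two separate molecules. In `[H]/N=[C:1](/C)[O:5]C`, C1 now bears O5 with its methyl group in place of C7. In `[H]/N=[CH:7]\C`, C7 now bears the former H5 in place of C1.

In this class two molecules meet at the saddle point; its barriers here are measured from the separated molecules, at B3LYP-D3(BJ)/def2-SVP, on that level's own geometries and harmonic frequencies, each gas ideal at 1 atm, 298.15 K. The Gibbs free energy of activation is the electronic barrier plus the changes in zero-point energy and thermal enthalpy, plus the entropy term, which is minus the temperature times the change in entropy. This step's barrier goes from 69.5 kcal/mol in electronic energy to 75.8 kcal/mol in free energy: by +6.3 kcal/mol. At the saddle point the two partners travel and tumble as one body; the free motion that is lost shows in the entropy term, +10.5 kcal/mol by itself. The class is counted over 66 steps: their median correction is +7.8 kcal/mol, and four in five of them fall between +6.5 kcal/mol and +9.8 kcal/mol; the step told here lies under that range. With 7.8 kcal/mol added, the electronic barrier met the barrier in free energy within 2.0 kcal/mol in at least four of five counted steps; the same serves for a further step of the class. The rule's answer for this step is 77.3 kcal/mol, the calculated barrier 75.8 kcal/mol; they part by 1.5 kcal/mol: inside the margin; the margin is the greater distance from the median to an end of the range, so a step past the end nearer the median may still fall inside it.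

How often such an estimate holds was counted on some computed cases of the class; for further cases it may hold less often.

On the same geometries the more reliable ωB97M-V/def2-TZVP gives this step an electronic barrier of 79.1 kcal/mol.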